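Start with the bonds, and take them from the reaction as drawn: `C[CH:8]=[N+:3]=[N-:9].CN(C)C(=O)[CH:2]=[C:1](C)C>>CN(C)C(=O)[C@@H:2]1[N:9]=[N:3][C@@H:8](C)[C:1]1(C)C`. Two bonds have to be made, C8-C1 and N9-C2. None is drawn as breaking outright: C8-N3 drops to a single bond, C1-C2 drops to a single bond, and N3-N9 is drawn double on both sides of the arrow. As drawn, from left to right, this step is a 1,3-dipolar cycloaddition of a diazo compound to an alkene.

Now read the partners atom by atom. In `C[CH:8]=[N+:3]=[N-:9]` you have C8 carrying a methyl group and a hydrogen, N3 in the middle with the formal plus charge, and N9 at the end with the formal minus charge. In `CN(C)C(=O)[CH:2]=[C:1](C)C` you have C1 carrying two methyl groups and C2 carrying a hydrogen and the dimethylamide group. Next, walk round `CN(C)C(=O)[C@@H:2]1[N:9]=[N:3][C@@H:8](C)[C:1]1(C)C`: from C2 to N9, on to N3, on to C8, on to C1 and back to C2. You have walked a ring of five atoms as drawn, with both formal charges gone and a double bond between the two nitrogens.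

The calculation gives the transition state a shape as well: the reacting atoms form a ring of five atoms, and it is s-cis, with the oxygen of the carbonyl group on C2 on the same side of its bond to C2 as the double bond C1-C2.

Two conventions hold from here on. The level is B3LYP-D3(BJ)/def2-SVP in the gas phase, the energies are given in electronic energy and a barrier is counted from the complex of the two partners, unless something else is named. Bond orders are Wiberg bond orders in the IAO basis.

The path has a single stage. Keep your eye on C8-C1 and N9-C2 as you move along it. Where does the transition state lie? 36% of the stretch of the path in which the bonds change lies before the transition state. The atoms to look at there are C8, C1, N9 and C2: once 36% of the stretch of the path in which the bonds change lies behind, the electronic energy at B3LYP-D3(BJ)/def2-SVP in the gas phase has come to 17.5 kcal/mol above the complex of the two partners; C8-C1 measures 2.15 Å (bond order 0.39), N9-C2 measures 2.43 Å (0.24).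

How high is the barrier? For the path itself you have a barrier that comes to 17.5 kcal/mol above the complex of the two partners, in electronic energy at B3LYP-D3(BJ)/def2-SVP in the gas phase. Right beside it stands a barrier that comes to 18.6 kcal/mol above the complex of the two partners, in electronic energy at ωB97M-V/def2-TZVP//B3LYP-D3(BJ)/def2-SVP in the gas phase.

Is this transition state early or late? Early or late is judged here by the bond orders: on average the two forming bonds have come 33% of their way at the transition state (early under 40%, late over 60%), which makes it early; the place on the way, in per cent of the stretch, is a second measure.

Stay with C8-C1 and N9-C2 and go on along the path: once 98% of the stretch of the path in which the bonds change lies behind, the electronic energy at B3LYP-D3(BJ)/def2-SVP in the gas phase has come to 15.2 kcal/mol below the complex of the two partners; C8-C1 measures 1.57 Å (bond order 0.94), N9-C2 measures 1.67 Å (0.86). The path goes on beyond the point at 98% of that stretch: the energy there is still 6.6 kcal/mol above the minimum at the product end of the path. The step comes out with a -21.8 kcal/mol reaction energy between the minima at the two ends of the path, in electronic energy at B3LYP-D3(BJ)/def2-SVP in the gas phase. B3LYP-D3(BJ)/def2-SVP puts this step's reaction energy too high: on the same geometries ωB97M-V/def2-TZVP gives -30.8 kcal/mol.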